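`c1c[cH:3][c:8](-[c:10]2[c:7](=[O:1])n(O)c3c([c:9]2[OH:11])cccc3)[c:2]([C:5]([F:4])(F)F)c1`

We begin at the board with a benzo ring fused to a six-membered ring that holds a nitrogen bearing a hydroxy group, and that ring carries a phenyl ring through the single bond C8-C10: `c1c[cH:3][c:8](-[c:10]2[c:7](=[O:1])n(O)c3c([c:9]2[OH:11])cccc3)[c:2]([C:5]([F:4])(F)F)c1`. We turn the phenyl ring about that bond and bring it back to the same drawing. The step is a biaryl-type turn through the plane. Around C8-C10, C2 bears a trifluoromethyl group, C3 bears a hydrogen, C9 bears a hydroxy group and C7 bears a carbonyl oxygen, and going through the plane brings C2 past C7 and C3 past C9. The source of both geometries and energies is OrbMol v2, which is a neural network potential.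

The forecaster began from the bond C8-C10 and saw three substituted flanks around it, with the hydrogen on C3 as the only small partner. The forecaster placed the rings almost square at the start, as the trifluoromethyl group could not approach either oxygen and the hydrogen on O11 could lean toward the electron cloud of the phenyl ring. That faint attraction and the difference between the carbonyl and hydroxy sides earned a tilt away from square. The forecaster judged the passage through the plane harsh, with fluorine and oxygen lone pairs meeting as the trifluoromethyl group went by O1, while H3 pressed more mildly against O11 and the hydrogen on O11 had to swing toward the peri hydrogen of the benzo ring. Relief was sought in splaying of the outer bonds at C10 and C8, bending of the carbonyl, and a turn of the trifluoromethyl group that set one fluorine astride the oxygen. As oxygen is small beside a methyl group, the forecaster kept the barrier beneath that of the most crowded biaryls and gave conjugation little credit.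

Now we set the calculation beside that forecast. In the starting form the twist of one ring against the other is about 70°, at the top of the barrier 14°, in the final form about 65°. The forecast of 82° for the twist at the start was about 12° too wide. Next we walk around both edges of the passage. The dihedral angle C2-C8-C10-C9 is 161° at the top of the barrier. At the top of the barrier, where C2 meets C7, F4···O1 is down to 2.47 Å, and on the edge where C3 faces C9, the closest contact at the top of the barrier is H3···O11 at 2.03 Å. The angle C3-C8-C10 reads 114° at the top of the barrier, against 118° in the starting form and 118° in the final form. The dihedral angle C8-C2-C5-F4 is 38° at the top of the barrier, and the group joined through C2-C5 turns as well.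

The scale is gas-phase electronic energy, from the starting minimum, unless said otherwise. We find a 26.9 kcal/mol barrier in electronic energy. The path was followed from one initial conformer. The forecast of 23.0 kcal/mol for the barrier in electronic energy lay 3.9 kcal/mol too low. The potential imitates ωB97M-V with def2-TZVPD. Beside it we write 28.6 kcal/mol as the free energy of activation at 298 K (Grimme's treatment of low modes). The end minus the start is 0.0 kcal/mol in electronic energy, too little to call one the lower, and in free energy at 298 K, the end minus the start is 0.1 kcal/mol. The passage with C2 facing C9 was not computed.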